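The forecaster in this case saw the structures, the bonds that change, the level and the medium. It saw no number of the calculation. The step as drawn is `C[N-:2][N+:7]#[C:8]C(F)(F)F.FC(F)(F)C[C:4]#[CH:9]>>C[n:2]1[n:7][c:8](C(F)(F)F)[cH:9][c:4]1CC(F)(F)F`. The step drawn here, read from left to right, is a 1,3-dipolar cycloaddition of a nitrile imine to an alkyne. Partner A is `C[N-:2][N+:7]#[C:8]C(F)(F)F`, which bears N2, N7 and C8, and partner B is `[CH:9]#[C:4]CC(F)(F)F`, which bears C4 and C9. In partner A the chain runs from N2, which carries the methyl group, through N7 to C8, which carries the trifluoromethyl group. In partner B the triple bond joins the terminal carbon C9 to C4, which carries the trifluoroethyl group. Two bonds form, C8-C9 and N2-C4, and the product is a ring of five atoms: N2, N7, C8, C9 and C4.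

The forecaster reasoned that the trifluoromethyl group would drain electron density from C8 and make it the electrophilic end of the dipole. It expected the methyl group to leave N2 comparatively electron-rich. The forecaster judged that C9 should be the nucleophilic carbon of the alkyne. The forecaster reasoned that pairing C8 with C9 would leave C8-C9 shorter than N2-C4 at the transition state. The forecaster thought that nitrile imines bend readily and that the trifluoromethyl group would lower the acceptor orbital of the dipole. It inferred that the intrinsic barrier should be modest. The forecaster assumed that closing this ring would be strongly exothermic, and it concluded that the transition state should be early with long forming bonds. The forecaster guessed a value for the barrier above the complex of the two partners and a distance for each forming bond.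

The optimised structure of the transition state is the place to begin. The calculation has a C8-C9 distance of 2.28 Å at the transition state. On this distance, the forecast of 2.20 Å for C8-C9 came out 0.08 Å too short, which counts as a hit. The other forming bond appears as an N2-C4 distance of 2.56 Å. The forecast of 2.45 Å for N2-C4 came out 0.11 Å too short, which counts as a hit. For comparison, the path ends with a C8-C9 distance of 1.41 Å at the product end of the path and an N2-C4 distance of 1.37 Å.

How far have the bonds come by the transition state? Charges are IAO charges and bond orders are Wiberg bond orders in the IAO basis, at B3LYP-D3(BJ)/def2-SVP. In these terms the saddle point shows a bond order of 0.22 for C8-C9 at the transition state and a bond order of 0.15 for N2-C4. The bonds already present in the partners stand at a bond order of 1.55 for N7-N2, a bond order of 2.00 for C8-N7 and a bond order of 2.66 for C9-C4. Measured against the whole path, C8-C9 stands at 17% of its change in bond order, and N2-C4 stands at 12% of its change in bond order. The two forming bonds have made 14% of their change in bond order on average. As for the position of the saddle point along the path, the blind forecast that the transition state would be early holds: the saddle point is early. Along the path the bonds change in one stage.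

The energies come next, and their convention needs stating. Energies are given in electronic energy at PBE0-D3(BJ)/def2-TZVP//B3LYP-D3(BJ)/def2-SVP in the gas phase and a barrier is counted from the complex of the two partners, unless something else is named. The height of the transition state can be divided between the cost of distorting each partner and the interaction of the two. The 9.6 kcal/mol of electronic energy to distort partner A, the 4.1 kcal/mol of electronic energy to distort partner B and the electronic interaction energy of -10.8 kcal/mol between them add up to the barrier of 2.9 kcal/mol in electronic energy above the separated molecules at B3LYP-D3(BJ)/def2-SVP in the gas phase. The electronic distortion energy of partner B at B3LYP-D3(BJ)/def2-SVP in the gas phase, 4.1 kcal/mol, is smaller than that of partner A, 9.6 kcal/mol. Over the whole step, the calculation arrives at a reaction energy that comes to -117.1 kcal/mol between the minima at the two ends of the path, in electronic energy at PBE0-D3(BJ)/def2-TZVP//B3LYP-D3(BJ)/def2-SVP in the gas phase. The remaining energy is the one this discussion has been heading toward, and the calculation gives a barrier of 9.3 kcal/mol above the complex of the two partners, in electronic energy at PBE0-D3(BJ)/def2-TZVP//B3LYP-D3(BJ)/def2-SVP in the gas phase. The blind forecast of 12.5 kcal/mol for the barrier in electronic energy above the complex of the two partners at PBE0-D3(BJ)/def2-TZVP//B3LYP-D3(BJ)/def2-SVP in the gas phase came out 3.2 kcal/mol too high. With the geometries unchanged, a better level, ωB97M-V/def2-TZVP, gives this step a barrier of 12.1 kcal/mol above the complex of the two partners and a reaction energy of -114.7 kcal/mol.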